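The question is how the step `F[C:6]([O:4][CH2:7][C:5]#[CH:2])=[CH2:3]>>F[C:6](=[O:4])[CH2:3][CH:2]=[C:5]=[CH2:7]` runs: which bonds change, where the transition state lies and how high the barrier stands.

As drawn, fluorine sits on C6, which also carries O4 and a double bond to the methylene end C3. O4 leads through the methylene group C7 to the alkyne carbon C5, and C2 is the terminal alkyne carbon with one hydrogen. C3 and C2 are the two ends of the chain C3, C6, O4, C7, C5, C2. C3-C2 forms and O4-C7 breaks. C3-C6 drops to a single bond, C5-C2 drops to a double bond, C6-O4 rises to a double bond and C7-C5 rises to a double bond. The step drawn here, read from left to right, is a propargyl Claisen-type [3,3]-sigmatropic rearrangement to an allene.

The forecaster reasoned that nothing in the structures pointed to an intermediate, and that the electrons would reorganise through a single six-membered cyclic transition state in one stage. The forecaster thought that fluorine on C6 would slightly weaken the push of C3 toward C2. It reasoned that the new bond to a linear carbon would cost a little extra. The forecaster judged that the barrier would stand somewhat above that of the parent aliphatic rearrangement. The forecaster expected O4-C7 to stretch before C3-C2 changed, because the oxygen lone pairs would relax into the forming carbonyl. The forecaster reasoned that the strong driving force toward the acyl fluoride and the allene would place the transition state central on the path, with bond breaking and bond making both moderately advanced.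

Now to the calculation: unless something else is named, an energy here is an electronic energy at B3LYP-D3(BJ)/def2-SVP in the gas phase, and a barrier is counted from the minimum at the reactant end of the path. By bond order is meant the Wiberg bond order in the IAO basis. Along the path the bonds to look at are C3-C2 and O4-C7. At 4% of the stretch of the path in which the bonds change the electronic energy at B3LYP-D3(BJ)/def2-SVP in the gas phase is 11.8 kcal/mol above the minimum at the reactant end of the path, with C3-C2 at 2.70 Å (bond order 0.05), O4-C7 at 1.49 Å (0.85).

Where does the transition state lie? The transition state comes at 36% of the stretch of the path in which the bonds change. The blind forecast that the transition state would be central does not hold: the two forming and breaking bonds have made 35% of their change in bond order at the transition state, on average: by that measure (under 40% early, over 60% late) it is early; where it lies on the way, in per cent of the stretch, is another measure.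

How high is the climb to it? The calculation gives a barrier of 23.7 kcal/mol in electronic energy above the minimum at the reactant end of the path at ωB97M-V/def2-TZVP//B3LYP-D3(BJ)/def2-SVP in the gas phase. Beside it stands a barrier of 19.7 kcal/mol in electronic energy above the minimum at the reactant end of the path at B3LYP-D3(BJ)/def2-SVP in the gas phase. The blind forecast of 28.0 kcal/mol for the barrier in electronic energy above the minimum at the reactant end of the path at B3LYP-D3(BJ)/def2-SVP in the gas phase came out 8.3 kcal/mol too high. On the shape of the path, the blind forecast that the path would run in one stage holds: the path runs in one stage.

Do the bonds change together or one after the other? The forecast that O4-C7 would change before C3-C2 along the path has the bond orders leaning in its favour: they put O4-C7 ahead, though not by enough on every measure for a firm call.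

On the descent, C3-C2 and O4-C7 are the bonds to read again. At 51% of the stretch of the path in which the bonds change the electronic energy at B3LYP-D3(BJ)/def2-SVP in the gas phase is 16.0 kcal/mol above the minimum at the reactant end of the path, with C3-C2 at 2.16 Å (bond order 0.48), O4-C7 at 1.93 Å (0.33). The point at 51% of that stretch is not the path's end: its energy stands 54.6 kcal/mol above the minimum at the product end of the path. For the whole step the calculation arrives at a -38.6 kcal/mol reaction energy in electronic energy between the minima at the two ends of the path at B3LYP-D3(BJ)/def2-SVP in the gas phase.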